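`CS[C:1](=[S:6])[O:9][CH2:8][C@@H:3](C)C=O`

The ring where the bonds change has six atoms, in order H3, S6, C1, O9, C8 and C3, and the step as drawn is `CS[C:1](=[S:6])[O:9][CH2:8][C@@H:3](C)C=O>>CS[C:1]([SH:6])=[O:9].C[C:3](C=O)=[CH2:8]`. The step drawn here, read from left to right, is a Chugaev elimination. Left side, one molecule, `CS[C:1](=[S:6])[O:9][CH2:8][C@@H:3](C)C=O`: a xanthate ester. C1 is its thiocarbonyl carbon, with S6 as the sulfur of that double bond and a methylthio group alongside. O9 joins C1 to the methylene carbon C8. C3 is a stereocentre, and it carries H3, a methyl group and a formyl group. Right side, two molecules. The first, `CS[C:1](=[O:9])[SH:6]`, is a carbonyl compound: C1 now has O9 as its carbonyl oxygen, and S6 is a thiol sulfur holding the former H3. The second, `[CH2:8]=[C:3](C)C=O`, is an unsaturated aldehyde whose alkene carbons are C3 and C8, with C8 as the methylene end. New on the product side: H3-S6. Gone: H3-C3 and C8-O9. C3-C8 rises to a double bond, O9-C1 rises to a double bond, and C1-S6 drops to a single bond. Worth noting for later: C3 has lost its hydrogen and is a stereocentre on the left side alone. At the transition state the formyl group on C3 is s-cis: its oxygen lies on the same side of its bond to C3 as the forming double bond C3-C8. Each reaction energy is the difference between the separate, relaxed molecules of the two sides: what the product side has, less what the reactant side has; the level is B3LYP-D3(BJ)/def2-SVP in the gas phase, for geometries and harmonic frequencies too; the class is one in which one molecule becomes two. This step's reaction energy is 8.5 kcal/mol in electronic energy and 3.4 kcal/mol with zero-point energy: a correction of -5.1 kcal/mol. Splitting one molecule into two turns some vibrations into free motion; each vibration holds zero-point energy even at absolute zero, and the product side carries less of that energy. Over all 8,144 computed steps in which one molecule becomes two, whatever their class, none larger than 24 non-hydrogen atoms, the middle one of the corrections is -3.8 kcal/mol; four in five stay between -5.0 kcal/mol and -2.4 kcal/mol; a step of an unknown class can go by this: take 3.8 kcal/mol off its electronic reaction energy, give or take 1.4 kcal/mol. Narrowed to this class (152 counted steps) the median correction is -5.0 kcal/mol and four in five fall between -5.5 kcal/mol and -4.5 kcal/mol; this step lies inside that range. On a further step of the class the estimate of the reaction energy with zero-point energy is its electronic reaction energy less 5.0 kcal/mol, give or take 0.5 kcal/mol (how far that range reaches from its median); both margins are on the correction between the two kinds of energy, neither on the level's own error. For this step the count of molecules alone leads to 4.7 kcal/mol, the calculation to 3.4 kcal/mol: a gap of 1.3 kcal/mol, inside the count's margin of 1.4 kcal/mol. With the class's median instead, 8.5 kcal/mol less 5.0 kcal/mol makes 3.5 kcal/mol, 0.1 kcal/mol away from the computed 3.4 kcal/mol, inside the class's margin of 0.5 kcal/mol; on this step the class's rule is the closer of the two.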